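`C[C:5]1=C[C:6](N)=[CH:9][C:8]1=O`

Four carbon atoms make up the ring in which the bonds change: C5, C6, C9 and C8. In the reactant `C[C:5]1=C[C:6](N)=[CH:9][C:8]1=O` all four are members of a five-membered ring. C5 carries a methyl group and is joined to the carbonyl carbon C8. C8 is joined to C9, which bears one hydrogen, and C9 is joined by a double bond to C6, the carbon with the amino group. C5 and C6 are linked only through the one remaining ring carbon, which lies between them.

The product is `C[C:5]1=C[C@@:6]1(N)[CH:9]=[C:8]=O`. Here C5, C6 and that remaining carbon make a three-membered ring, and C6 carries a side chain in which C9 and C8 are doubly bonded while C8 keeps its oxygen. The whole change is `C[C:5]1=C[C:6](N)=[CH:9][C:8]1=O>>C[C:5]1=C[C@@:6]1(N)[CH:9]=[C:8]=O`.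

What has to happen can be read from the two drawings. C6-C5 forms and closes the small ring. C8-C5 breaks and opens the five-membered ring. C8-C9 rises to a double bond. C6-C9 drops to a single bond.

Three questions are open. How far have the forming and the breaking bond each come at chosen places on the way? Where on the path does the transition state lie? How high is the barrier?

Two conventions are needed for the walk along the path. For the bonds, bond orders are Wiberg bond orders in the IAO basis. For the energies, the level is B3LYP-D3(BJ)/def2-SVP in the gas phase and the energies are given in electronic energy, unless something else is named; a barrier is counted from the minimum at the reactant end of the path.

Is there a resting place on the way, or does everything happen in one go? According to the calculation, the path has a single stage.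

Now to the middle of the stretch, where the thing to look at is the pair of distances from C5, one to C8 and one to C6. The calculation finds that at 49% of the stretch of the path in which the bonds change the electronic energy at B3LYP-D3(BJ)/def2-SVP in the gas phase is 71.3 kcal/mol above the minimum at the reactant end of the path, with C6-C5 at 2.03 Å (bond order 0.23), C8-C5 at 2.23 Å (0.41).

At what places do the two bonds pass the middle of their own change? For the breaking bond, C8-C5 reaches half of its change at 45% of the stretch of the path in which the bonds change. For the forming bond, C6-C5 reaches half of its change at 67% of that stretch.

Where is the top of the path? In the calculation the transition state comes at 70% of that stretch. As for its character, judged by how far the bond changes have come, the transition state is late. Which of the two bonds at C5 has come further there? The bond orders say that C8-C5 is further along than C6-C5 at the transition state.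

The next place to look lies just beyond the top, with the same two distances from C5 and their bond orders in view. There the calculation finds that at 74% of the stretch of the path in which the bonds change the electronic energy at B3LYP-D3(BJ)/def2-SVP in the gas phase is 79.2 kcal/mol above the minimum at the reactant end of the path, with C6-C5 at 1.84 Å (bond order 0.56), C8-C5 at 2.48 Å (0.12).

How high is the barrier, then? The path itself gives a barrier in electronic energy above the minimum at the reactant end of the path at B3LYP-D3(BJ)/def2-SVP in the gas phase that comes to 79.4 kcal/mol. A second energy evaluation on the same geometries gives a barrier in electronic energy above the minimum at the reactant end of the path at ωB97M-V/def2-TZVP//B3LYP-D3(BJ)/def2-SVP in the gas phase that comes to 78.5 kcal/mol.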